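Student: Given `c1cc([C:4]#[N+:8][CH-:5][C:6]2=[C:1]([CH3:9])CCC2)ccn1>>c1cc(/[CH:4]=[N:8]/[CH:5]=[C:6]2/CCC[C:1]2=[CH2:9])ccn1`, what actually has to happen in this step, and what does it cost?

Tutor: Begin with the bonds that are drawn as changing: H9-C9 breaks and H9-C4 forms. The step drawn here, read from left to right, is a [1,6] shift of hydrogen from a methyl group, cis to the dipole on the far carbon of the vinyl group, to the nitrile carbon of a C-vinyl nitrile ylide, giving a 2-azatriene. Now look at the groups around those atoms. C9 is the methyl carbon, and it stands on C1. C1 is joined by the drawn double bond to C6, and C5 hangs on C6. C5 keeps one hydrogen of its own and carries the formal negative charge. N8 carries the formal positive charge and is triply bonded to C4, and C4 bears the pyridine ring. The reactant also holds a five-membered carbon ring. In the product, C9-C1 rises to a double bond, C1-C6 drops to a single bond, C6-C5 rises to a double bond and C4-N8 drops to a double bond. The product is drawn with no formal charges at all.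

One note on terms: by bond order is meant the Wiberg bond order in the IAO basis, by charge the IAO charge, at B3LYP-D3(BJ)/def2-SVP. That leaves several open questions. How long are the two bonds to H9 at the saddle point? How far has each one come? Does the chain of carbons keep pace? Does H9 change its charge on the way across?

The optimised saddle point has 1.43 Å for H9-C4 and 1.30 Å for H9-C9 at the transition state. The two ends of the path give the scale, with H9-C9 measuring 1.11 Å at the reactant end of the path and H9-C4 measuring 1.11 Å at the product end of the path. In terms of bond order, H9-C9 has covered 43% of the way to its product bond order at the transition state, and H9-C4 has covered 42% of the way to its product bond order. Comparing the two, at the transition state, H9-C9 and H9-C4 are about equally far along. Along the chain, the calculation has a C9-C1 bond order of 1.24 at the transition state, a C1-C6 bond order of 1.50 and a C6-C5 bond order of 1.26. For the travelling atom itself, it has H9 with a charge of 0.13 e at the reactant end of the path and H9 with a charge of 0.12 e at the transition state.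

Where does all this place the saddle point between reactant and product? The transition state is central, and the path runs in one stage.

Now for the cost you asked about. Unless something else is named, barriers are counted from the reactant at its lowest located minimum and given in enthalpy, in the gas phase, at B3LYP-D3(BJ)/def2-TZVP//B3LYP-D3(BJ)/def2-SVP. The calculation gives a 12.9 kcal/mol barrier above the reactant at its lowest located minimum, in enthalpy at B3LYP-D3(BJ)/def2-TZVP//B3LYP-D3(BJ)/def2-SVP in the gas phase. The computed step closes with a -21.6 kcal/mol reaction energy between the reactant and the product, each at its lowest located minimum, in enthalpy at B3LYP-D3(BJ)/def2-TZVP//B3LYP-D3(BJ)/def2-SVP in the gas phase.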